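`C[C:2]#[N+:1][N-:4][C:6](c1ccccc1)=[CH2:5]`

C2-C5 is the bond that has to be made in `C[C:2]#[N+:1][N-:4][C:6](c1ccccc1)=[CH2:5]>>C[C:2]1=[N:1][N:4]=[C:6](c2ccccc2)[CH2:5]1`, and nothing has to be broken outright. The triple bond C2-N1 drops to a double bond, N4-C6 rises to a double bond, and C6-C5 drops to a single bond. C5 is the methylene end of the chain, C6 carries the phenyl ring and C2 carries the methyl group. The starting material has a formal plus on N1 and a formal minus on N4. The product is a five-membered ring with no formal charges. The step drawn here, read from left to right, is a 1,5-electrocyclisation of an N-vinyl nitrile imine.

I want some answers before I plan around this step. How high is the climb to bring C5 onto C2? When someone quotes "the barrier", which number do they mean, given that one saddle point can be quoted in several kinds of energy? And where does the step end up?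

Energies are given in electronic energy at ωB97M-V/def2-TZVP//B3LYP-D3(BJ)/def2-SVP in the gas phase, unless something else is named, and a barrier is counted from the reactant at its lowest located minimum. On that footing, the ring closure costs a 13.8 kcal/mol barrier in electronic energy above the reactant at its lowest located minimum at ωB97M-V/def2-TZVP//B3LYP-D3(BJ)/def2-SVP in the gas phase.

That is the bare number, so now come the corrections, one at a time. Zero-point energy is the vibrational energy that a molecule keeps even in its lowest state. Counting it, the closure costs a 13.1 kcal/mol barrier in electronic energy with zero-point energy above the reactant at its lowest located minimum at ωB97M-V/def2-TZVP//B3LYP-D3(BJ)/def2-SVP in the gas phase. Next on the ladder stands a 12.5 kcal/mol barrier in enthalpy above the reactant at its lowest located minimum at ωB97M-V/def2-TZVP//B3LYP-D3(BJ)/def2-SVP in the gas phase. Going from electronic energy to enthalpy at B3LYP-D3(BJ)/def2-SVP in the gas phase lowers the barrier, counted from the reactant at its lowest located minimum, by 1.3 kcal/mol.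

Free energy is the next rung, starting with the plain treatment of the vibrations. Here the step has a 14.4 kcal/mol barrier in free energy (harmonic, 1 atm) above the reactant at its lowest located minimum at ωB97M-V/def2-TZVP//B3LYP-D3(BJ)/def2-SVP in the gas phase. The soft vibrations get their own treatment in the next number, a 13.9 kcal/mol barrier in free energy (low modes after Grimme, 1 atm) above the reactant at its lowest located minimum at ωB97M-V/def2-TZVP//B3LYP-D3(BJ)/def2-SVP in the gas phase.

The standard state is the remaining setting. Switching it for the plain treatment brings a 14.4 kcal/mol barrier in free energy (harmonic, 1 M) above the reactant at its lowest located minimum at ωB97M-V/def2-TZVP//B3LYP-D3(BJ)/def2-SVP in the gas phase. Switching it for the treatment of the soft vibrations brings a 13.9 kcal/mol barrier in free energy (low modes after Grimme, 1 M) above the reactant at its lowest located minimum at ωB97M-V/def2-TZVP//B3LYP-D3(BJ)/def2-SVP in the gas phase.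

That leaves the destination of the step. The ring closes with a -52.3 kcal/mol reaction energy in electronic energy between the minima at the two ends of the path at ωB97M-V/def2-TZVP//B3LYP-D3(BJ)/def2-SVP in the gas phase. A second figure is a -41.9 kcal/mol reaction energy in electronic energy between the minima at the two ends of the path at B3LYP-D3(BJ)/def2-SVP in the gas phase.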